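How high is the barrier for `C[O:2][C@H:3]1CO[C@H:9]1C>>C[O:2][C@:9]1(C)OC[CH2:3]1`, and what does its transition state look like?

On seeing these structures the forecaster pictured a concerted double shift, with two groups trading places between two neighbouring ring carbons. Let us check that against the drawing, one atom at a time. In the reactant the methoxy oxygen O2 is bonded to C3, and H9 is bonded to C9, which also carries a methyl group and the ring oxygen. C3 and C9 are neighbours in a four-membered ring that holds one oxygen. In the product O2 is bonded to C9 and the former H9 to C3, and the four-membered ring is still there. So C3-H9 and O2-C9 form, and C9-H9 and O2-C3 break.

From there the forecaster expected a four-centre transition state, with O2 and H9 each bridging C3 and C9. The forecaster argued that such a step would have no ionic intermediate to lean on. It reasoned that bridging both a hydrogen and an oxygen would force poor orbital overlap, and that this would drive up the barrier. The forecaster assumed that the two migrations would run roughly in step, with the geometry near the middle. It expected the hydrogen to stand about equidistant from C3 and C9. The forecaster reasoned that a larger oxygen carrying a methyl group would bridge with longer bonds than the hydrogen.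

Now we can turn to the calculation, beginning with the energy. Unless something else is named, an energy here is an electronic energy at ωB97M-V/def2-TZVP on geometries from B3LYP-D3(BJ)/def2-SVP in the gas phase, and a barrier is counted from the minimum at the reactant end of the path. For this rearrangement the calculation gives a 97.6 kcal/mol barrier in electronic energy above the minimum at the reactant end of the path at ωB97M-V/def2-TZVP//B3LYP-D3(BJ)/def2-SVP in the gas phase. The blind forecast of 52.0 kcal/mol for the barrier in electronic energy above the minimum at the reactant end of the path at ωB97M-V/def2-TZVP//B3LYP-D3(BJ)/def2-SVP in the gas phase was 45.6 kcal/mol too low. The step comes out with a reaction energy of -10.2 kcal/mol in electronic energy between the minima at the two ends of the path at ωB97M-V/def2-TZVP//B3LYP-D3(BJ)/def2-SVP in the gas phase.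

Next, the motion across the top of the climb. The optimised transition state has a single imaginary frequency of 1199i cm-1. C9-H9 makes up 48% of the stretching of the four forming and breaking bonds in the imaginary mode, and C3-H9 makes up 44% of the stretching of the four forming and breaking bonds in the imaginary mode.

So the hydrogen is the natural place to begin with distances. Its old bond shows a C9-H9 distance of 1.11 Å at the reactant end of the path and then a C9-H9 distance of 1.55 Å at the transition state. Its new bond pairs a C3-H9 distance of 1.10 Å at the product end of the path with a C3-H9 distance of 1.35 Å at the transition state. The forecast of 1.35 Å for C3-H9 was exactly right, which counts as a hit.

Take the oxygen in the same way. Its new bond has an O2-C9 distance of 1.39 Å at the product end of the path alongside an O2-C9 distance of 2.47 Å at the transition state. The forecast of 1.95 Å for O2-C9 was 0.52 Å too short. Its old bond shows an O2-C3 distance of 1.40 Å at the reactant end of the path and then an O2-C3 distance of 2.03 Å at the transition state.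

Distances alone leave one question open, and that is how far each bond has come. By bond order is meant the Wiberg bond order in the IAO basis, by charge the IAO charge, at B3LYP-D3(BJ)/def2-SVP. Charges are worth a glance first. The migrating oxygen shows a charge of -0.38 e on O2 at the reactant end of the path and then a charge of -0.69 e on O2 at the transition state. The carbon receiving it shows a charge of 0.11 e on C9 at the reactant end of the path and then a charge of 0.35 e on C9 at the transition state.

Now the bonds themselves, the two new ones and then the two old ones. C3-H9 has covered 50% of the way to its product bond order, and O2-C9 has covered 10% of the way to its product bond order. In these new bonds the migrations are less in step than the forecaster assumed, with the hydrogen ahead of the oxygen. C9-H9 has covered 66% of the way to its product bond order, and O2-C3 has covered 74% of the way to its product bond order. The four forming and breaking bonds have made 50% of their change in bond order on average. The blind forecast that the transition state would be central holds: the transition state is central.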